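What can be trusted before any number arrives? Only the drawing, so begin there: `CC[N+:2](=[CH2:4])[O-:9].O=C(C(F)(F)F)[C:6]1=[CH:3]CCC1>>CC[N:2]1[CH2:4][C@:6]2(C(=O)C(F)(F)F)CCC[C@@H:3]2[O:9]1`. The nitrone `[CH2:4]=[N+:2]([O-:9])CC` carries an ethyl group on N2, and its reacting ends are C4 and O9. The partner `O=C([C:6]1=[CH:3]CCC1)C(F)(F)F` is a five-membered carbon ring whose double bond runs between C6 and C3. C6 carries the trifluoroacetyl group, while C3 carries a hydrogen. Two bonds form, C4-C6 and O9-C3, and a new five-membered ring closes through N2, C4, C6, C3 and O9. C6-C3 drops to a single bond, and so does C4-N2.

The second reaction differs in one group: its partner is `FC(F)(F)[C:6]1=[CH:3]CCC1`, with a trifluoromethyl group in the same place. The varied group therefore sits directly on C6, an atom that gains a bond, and next to C3.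

What would the structures alone lead one to expect? The forecaster reasoned that the carbonyl of the trifluoroacetyl group would conjugate with the double bond. It expected that carbonyl to take up electron density reaching C6 as C4 approached. The forecaster argued that the trifluoromethyl group would pull only through its sigma bonds and would offer no such sink. The forecaster concluded that the trifluoroacetyl member would have the lower barrier, and it guessed a figure for the gap.

Unless the sentence names something else, read every energy as electronic energy at ωB97M-V/def2-TZVP on geometries from B3LYP-D3(BJ)/def2-SVP in the gas phase and every barrier as measured from the separated molecules. On the ordering of the members, the blind forecast that the trifluoroacetyl member would have the lower barrier holds: the barrier in electronic energy above the separated molecules at ωB97M-V/def2-TZVP//B3LYP-D3(BJ)/def2-SVP in the gas phase for the trifluoroacetyl member, 8.2 kcal/mol, is lower than that for the trifluoromethyl member, 12.7 kcal/mol. The size of the gap is the second matter: the blind forecast of 5.0 kcal/mol for the gap by which the trifluoroacetyl member would lie below the other, both barriers taken in electronic energy above the separated molecules at ωB97M-V/def2-TZVP//B3LYP-D3(BJ)/def2-SVP in the gas phase, came out 0.5 kcal/mol too large, which counts as a hit.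

Computed directly, the barrier in electronic energy above the separated molecules at ωB97M-V/def2-TZVP//B3LYP-D3(BJ)/def2-SVP in the gas phase of the trifluoroacetyl member lies 4.5 kcal/mol below that of the trifluoromethyl member. Is this tied to one method? The calculation also has that the barrier in electronic energy above the separated molecules at B3LYP-D3(BJ)/def2-SVP in the gas phase for the trifluoroacetyl member, 3.7 kcal/mol, is lower than that for the trifluoromethyl member, 6.2 kcal/mol.

A barrier alone leaves open how the bonds move at the saddle point. The varied group stands on C6. The bond to ask about next is C4-C6. For the shares used from here on, by bond order is meant the Wiberg bond order in the IAO basis, at B3LYP-D3(BJ)/def2-SVP. In the optimised structures, C4-C6 at the transition state of the trifluoroacetyl member, 2.41 Å, is longer than that bond at the transition state of the trifluoromethyl member, 2.19 Å. How far has its bond order moved? By the calculation, the share of its change in bond order that C4-C6 has made at the transition state of the trifluoromethyl member, 39%, is larger than that at the transition state of the trifluoroacetyl member, 26%.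

The other new bond closes on C3, next to the group. The optimised geometries have it that O9-C3 at the transition state of the trifluoromethyl member, 2.05 Å, is longer than that bond at the transition state of the trifluoroacetyl member, 1.78 Å. And its share? In the computed bond orders, the share of its change in bond order that O9-C3 has made at the transition state of the trifluoromethyl member, 40%, is smaller than that at the transition state of the trifluoroacetyl member, 58%.

Do the two bonds keep pace within each member? The calculation finds that at the transition state of the trifluoromethyl member, O9-C3 and C4-C6 are about equally far along, and that at the transition state of the trifluoroacetyl member, C4-C6 is less advanced than O9-C3. Where on the path does each saddle point stand? Computed, the transition state of the trifluoromethyl member is early, while the transition state of the trifluoroacetyl member is central.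

Where does each step end? The products are `CCN1C[C@]2(C(=O)C(F)(F)F)CCC[C@@H]2O1` and `CCN1C[C@]2(C(F)(F)F)CCC[C@@H]2O1`. As computed, the reaction energy in electronic energy between the separate, relaxed molecules of the two sides at ωB97M-V/def2-TZVP//B3LYP-D3(BJ)/def2-SVP in the gas phase for the trifluoroacetyl member, -33.1 kcal/mol, is higher than that for the trifluoromethyl member, -39.4 kcal/mol.

And the O9-C3 distance at the transition state: does it go along with the barrier?

In this pair the lower barrier in electronic energy above the separated molecules at ωB97M-V/def2-TZVP//B3LYP-D3(BJ)/def2-SVP in the gas phase goes with the shorter O9-C3 distance at the transition state.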